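What do the drawn structures show before any energy is asked for? The reactant `N#CC[C:3](=[CH2:2])[CH2:8][CH2:4][C:1](CC#N)=[CH2:9]` has two alkene units joined by a chain of two methylene carbons, C8 and C4. C3 carries the terminal methylene C2, the chain carbon C8 and a cyanomethyl group. C1 carries the terminal methylene C9, the chain carbon C4 and a second cyanomethyl group. The cyano groups themselves stand one carbon away from C3 and C1, outside the set of reacting atoms.

Which bonds must change to reach `N#CC[C:3]([CH2:2][CH2:9][C:1](CC#N)=[CH2:4])=[CH2:8]`? C2-C9 forms between the two terminal methylene carbons, and C8-C4 breaks in the middle of the chain. C3-C8 rises to a double bond, and so does C4-C1. C2-C3 drops to a single bond, and C1-C9 does likewise. At the saddle point the reacting atoms form a ring of six atoms, in a chair shape. Stripped of its labels, the product is `C=C(CC#N)CCC(=C)CC#N`, the same molecule as the reactant.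

What has to be fixed before a barrier means anything? A convention: energies are given in electronic energy at B3LYP-D3(BJ)/def2-SVP in the gas phase, unless something else is named, and a barrier is counted from the reactant at its lowest located minimum. The saddle point and the minima on both sides were optimised there, and every other level named below is a single point on those geometries.

How high is the saddle point at the geometry's own level? The optimised structures yield a barrier of 30.6 kcal/mol in electronic energy above the reactant at its lowest located minimum at B3LYP-D3(BJ)/def2-SVP in the gas phase. What separates the two sides? For this pair the computed answer is a 0.0 kcal/mol reaction energy in electronic energy between the separate, relaxed molecules of the two sides at B3LYP-D3(BJ)/def2-SVP in the gas phase.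

What does the neighbouring level with the same basis set say? Set against B3LYP-D3(BJ)/def2-SVP, B3LYP/def2-SVP//B3LYP-D3(BJ)/def2-SVP raises the barrier, counted from the reactant at its lowest located minimum, by 2.4 kcal/mol, both in electronic energy in the gas phase. And the Pople-type basis set beside it? Set against B3LYP-D3(BJ)/def2-SVP, B3LYP/6-31G(d)//B3LYP-D3(BJ)/def2-SVP raises the barrier, counted from the reactant at its lowest located minimum, by 1.5 kcal/mol, both in electronic energy in the gas phase (this shift includes the effect of dropping the dispersion correction).

Next come the two levels of another family. Set against B3LYP-D3(BJ)/def2-SVP, M06-2X/6-311+G(d,p)//B3LYP-D3(BJ)/def2-SVP raises the barrier, counted from the reactant at its lowest located minimum, by 2.4 kcal/mol, both in electronic energy in the gas phase. With the second basis set, set against B3LYP-D3(BJ)/def2-SVP, M06-2X/def2-TZVP//B3LYP-D3(BJ)/def2-SVP raises the barrier, counted from the reactant at its lowest located minimum, by 3.0 kcal/mol, both in electronic energy in the gas phase.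

One level remains. Set against B3LYP-D3(BJ)/def2-SVP, ωB97M-V/def2-TZVP//B3LYP-D3(BJ)/def2-SVP raises the barrier, counted from the reactant at its lowest located minimum, by 5.0 kcal/mol, both in electronic energy in the gas phase.

Which absolute values stand behind these shifts? Side by side, on the geometries optimised at B3LYP-D3(BJ)/def2-SVP, the saddle point's and those of the minima on both sides, the barrier in electronic energy above the reactant at its lowest located minimum in the gas phase comes to 30.6 kcal/mol at B3LYP-D3(BJ)/def2-SVP, 32.1 kcal/mol at B3LYP/6-31G(d), 33.0 kcal/mol at B3LYP/def2-SVP, 33.0 kcal/mol at M06-2X/6-311+G(d,p), 33.6 kcal/mol at M06-2X/def2-TZVP and 35.6 kcal/mol at ωB97M-V/def2-TZVP.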